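The ring of atoms in which the bonds change can be traced in the step as drawn: `COC(OC)[N+:7]([B-:9](Cl)(Cl)[CH2:2][CH:1]=[CH2:8])=[CH2:4]>>COC(OC)[N:7]([B:9](Cl)Cl)[CH2:4][CH2:8][CH:1]=[CH2:2]`.

The step drawn here, read from left to right, is a transfer of the allyl group from boron to the imine carbon within the adduct of an allylborane with an imine, over a ring of six, giving an aminoborane.

Which atoms make up that ring? They are B9, C2, C1, C8, C4 and N7, and the new bond C8-C4 closes it.

What stands on the left? It is a single molecule, neutral overall, with two formal charges: plus on N7 and minus on B9. N7 is doubly bonded to the methylene carbon C4, and C1 is doubly bonded to the methylene end C8.

What stands on the right? It is again a single molecule, now with no formal charge on any atom. B9 is three-coordinate. From N7 runs an unbranched chain of four carbons, C4, C8, C1 and C2, with its double bond at the end of the chain.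

Which bonds are gone, and which are altered? C2-B9 breaks. C1-C2 rises to a double bond, C8-C1 drops to a single bond, and N7-C4 drops to a single bond.

What sits at the reacting atoms? Two chlorine atoms stand on B9, and N7 bears a carbon with two methoxy groups. C2, C4 and C8 bear no substituent.

In this class one molecule becomes another; geometries, harmonic frequencies and energies are all computed at B3LYP-D3(BJ)/def2-SVP in the gas phase; for both reaction energies the reactant side's energy is taken off the product side's: a difference between the reactant and the product, each at its lowest located minimum. A correction of +1.5 kcal/mol leads from this step's reaction energy of -22.6 kcal/mol in electronic energy to -21.1 kcal/mol with zero-point energy. Every vibration keeps some energy even at absolute zero, its zero-point energy, and the correction is the change of that energy; no molecule is gained or lost here, so the correction reflects stiffer or softer vibrations, not more or fewer of them. Taking every class together, over 17,607 computed steps in which one molecule becomes another, none larger than 26 non-hydrogen atoms, the middle one of the corrections is 0.0 kcal/mol; four in five stay between -0.9 kcal/mol and +1.9 kcal/mol; a step of an unknown class can go by the rule by the count of molecules: its electronic reaction energy alone, with a margin of 1.9 kcal/mol. +1.8 kcal/mol is the median correction of 192 counted steps of this one class; four in five of them lie from +1.5 kcal/mol to +2.1 kcal/mol; this step's own correction lies at the lower end of that range. The class's own rule puts the reaction energy with zero-point energy of a further step of the class at its electronic reaction energy plus 1.8 kcal/mol, margin 0.3 kcal/mol, and at least four in five of the counted corrections lie that near the median; the margins told here describe the correction's spread, not the reaction energy's accuracy. Here the rule by the count of molecules leaves -22.6 kcal/mol as it stands, and the calculation gives -21.1 kcal/mol: a gap of 1.5 kcal/mol, inside that rule's margin of 1.9 kcal/mol. By the class's median, -22.6 kcal/mol plus 1.8 kcal/mol, the estimate for this step is -20.8 kcal/mol: a gap of 0.3 kcal/mol to the computed -21.1 kcal/mol, inside the class's margin of 0.3 kcal/mol; on this step the class's rule is the closer of the two.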